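The bonds to be made and broken carry the atom labels of the reaction as drawn, `[CH3:4][OH:9].COC(OC)C(C)(C)[CH:5]=[O:3]>>[CH2:4]=[O:9].COC(OC)C(C)(C)[CH2:5][OH:3]`. The step drawn here, read from left to right, is an uncatalysed transfer of two hydrogens from an alcohol to a carbonyl group.

Two bonds have to be made, H4-C5 and H9-O3, and two have to be broken, H4-C4 and O9-H9. The alcohol is methanol, `[CH3:4][OH:9]`. Its carbon, C4, bears O9 and three hydrogens, of which H4 is the one that moves; the other two stay on C4. Its oxygen, O9, bears C4 and H9. The two hydrogens that move thus start on neighbouring atoms of one molecule, H4 on carbon and H9 on oxygen.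

The carbonyl partner is the aldehyde `COC(OC)C(C)(C)[CH:5]=[O:3]`. Its carbonyl carbon, C5, bears O3 by a double bond, one hydrogen and a quaternary carbon; O3 is bonded to C5 and to nothing else. The quaternary carbon carries two methyl groups and an acetal carbon, and the acetal carbon carries two methoxy groups and one hydrogen. None of these groups takes part in a bond that changes.

H4 leaves C4 for C5, and H9 leaves O9 for O3: one hydrogen passes from carbon to carbon, the other from oxygen to oxygen. In the same step C4-O9 rises to a double bond and C5-O3 drops to a single bond. The new molecules are formaldehyde, `[CH2:4]=[O:9]`, in which C4 bears two hydrogens and a double bond to O9, and the primary alcohol `COC(OC)C(C)(C)[CH2:5][OH:3]`, in which C5 now bears two hydrogens and O3 bears the former H9.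

In this class two molecules meet at the saddle point; level, geometries and harmonic frequencies: B3LYP-D3(BJ)/def2-SVP; ideal gases, 298.15 K, 1 atm each; barriers count from the separated molecules. From electronic to Gibbs free energy a barrier adds three changes: zero-point energy, thermal enthalpy, and entropy times minus the temperature. This reaction's barrier: 18.9 kcal/mol in electronic energy, 31.0 kcal/mol in free energy; the correction is +12.1 kcal/mol. Two molecules become one unit at the saddle point, so free motion turns into vibration: the entropy term alone comes to +15.2 kcal/mol. Over 91 counted reactions of the class: a median of +9.7 kcal/mol, +8.9 kcal/mol to +10.4 kcal/mol for four in five; here it lies over that range. For a further reaction of the class: its electronic barrier plus 9.7 kcal/mol, margin 0.8 kcal/mol: enough in at least four of five counted reactions. For this reaction the sum is 28.6 kcal/mol, the computed barrier 31.0 kcal/mol: a gap of 2.4 kcal/mol, outside the margin. With the geometries unchanged, a better level, ωB97M-V/def2-TZVP, gives this step an electronic barrier of 29.1 kcal/mol.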